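Two bonds have to break in `C[C@H]1[C@H]([N+](=O)[O-])[C@@H:2]2[CH:5]=[CH:8][C@H:3]1[C:7](=O)[O:4]2>>O=[C:7]=[O:4].C[C@H]1[C@H]([N+](=O)[O-])[CH:2]=[CH:5][CH:8]=[CH:3]1`: C3-C7 and C2-O4. I check the drawing for new partners and find none: every other change lies on a bond that already exists. C3-C8 rises to a double bond. C5-C2 rises to a double bond. C8-C5 drops to a single bond. O4-C7 rises to a double bond.

Now the skeleton. C2 and C3 are the bridgeheads, and three bridges run between them. One bridge is C5 and C8, with the drawn double bond. One is C7 and O4, the ester bridge: C7 carries the carbonyl oxygen and is bonded to C3, and O4 is bonded to C2. The third bridge holds two saturated carbons: the one bearing the nitro group is bonded to C2, and the one bearing the methyl group is bonded to C3. I count the carbon ring of the product: six members. C7 leaves with O4 as carbon dioxide. So the two breaking bonds are the two links of the ester bridge to the bridgeheads. The step drawn here, read from left to right, is a retro-Diels-Alder loss of carbon dioxide from the bicyclic adduct of a 2-pyrone and an alkene.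

Now I walk the path, and I fix the terms for it. Read every energy as electronic energy at B3LYP-D3(BJ)/def2-SVP in the gas phase unless the sentence names something else, and every barrier as measured from the minimum at the reactant end of the path. By bond order is meant the Wiberg bond order in the IAO basis.

The bonds to watch are C3-C7 and C2-O4. Once 26% of the stretch of the path in which the bonds change lies behind, the electronic energy at B3LYP-D3(BJ)/def2-SVP in the gas phase has come to 24.6 kcal/mol above the minimum at the reactant end of the path; C3-C7 measures 1.58 Å (bond order 0.86), C2-O4 measures 1.93 Å (0.60).

Where does the transition state lie? The transition state is reached at 50% of the stretch of the path in which the bonds change. How high is it? The calculation finds a barrier in electronic energy above the minimum at the reactant end of the path at B3LYP-D3(BJ)/def2-SVP in the gas phase that comes to 32.1 kcal/mol. Beside it stands a barrier in electronic energy above the minimum at the reactant end of the path at ωB97M-V/def2-TZVP//B3LYP-D3(BJ)/def2-SVP in the gas phase that comes to 39.5 kcal/mol.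

I stay at that point with C2-O4 and C3-C7. Which of the two has come further? At the transition state, C3-C7 is less advanced than C2-O4. Do the two bonds change at once, or one after the other? Along the path C2-O4 changes before C3-C7. Where along the stretch does each bond reach the middle of its change? C2-O4 is half changed at 38% of the stretch of the path in which the bonds change, and C3-C7 is half changed at 59% of that stretch. Along the path the bonds change in one stage.

I go on along the path and look at C3-C7 and C2-O4 once more. Once 75% of the stretch of the path in which the bonds change lies behind, the electronic energy at B3LYP-D3(BJ)/def2-SVP in the gas phase has come to 23.9 kcal/mol above the minimum at the reactant end of the path; C3-C7 measures 2.08 Å (bond order 0.25), C2-O4 measures 2.35 Å (0.07). At 75% of that stretch the path is not yet at its end: the energy there lies 33.2 kcal/mol above the minimum at the product end of the path. The step has a -9.3 kcal/mol reaction energy in electronic energy between the minima at the two ends of the path at B3LYP-D3(BJ)/def2-SVP in the gas phase.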